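`c1(csc([n:3]1)-c1ccccc1)[C:5]([NH:2][c:1]1nccc(n1)NCC(C)C)=[O:6]`
`c1ccnc(N2CCN(CC2)C(=O)c2cc3c([nH:7]2)cccc3)[c:11]1[NH:8][C:12](=[O:10])[CH3:13]`

The rings of our first molecule are a pyrimidine and a thiazole, with a phenyl on the thiazole carbon between its sulfur and N3; an amide ties the pyrimidine to the thiazole, and a branched alkylamino chain hangs off another pyrimidine carbon: `c1(csc([n:3]1)-c1ccccc1)[C:5]([NH:2][c:1]1nccc(n1)NCC(C)C)=[O:6]`, compound P. The second molecule runs an indole through a carbonyl into a piperazine, and the other piperazine nitrogen sits on a pyridine carbon beside the ring nitrogen; the neighbouring pyridine carbon, C11, carries an acetamide through its nitrogen: `c1ccnc(N2CCN(CC2)C(=O)c2cc3c([nH:7]2)cccc3)[c:11]1[NH:8][C:12](=[O:10])[CH3:13]`, compound Q.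

Each shows a turn about the carbon-nitrogen bond of an N-aryl amide. In both drawings the carbonyl carbon of the axis is bonded to a nitrogen that holds a hydrogen and an aromatic ring carbon. The geometries and energies were produced by a neural network potential, OrbMol v2. The two part company at the ends of the axis. C5 of compound P bears the thiazole, attached at the ring carbon beside N3, and C1 lies between the pyrimidine nitrogens. C12 of compound Q bears the methyl group C13, and C11 has the piperazine-bearing carbon as its neighbour.

Take compound P first. C1 and H2 of compound P trade places: C1 is on the side of O6 at the outset, H2 at the finish. At the outset C5-N2 of compound P is 1.37 Å, at the top 1.44 Å, at the finish 1.38 Å. H2 sits on the amide nitrogen and N3 in the thiazole. The distance H2···N3 of compound P is 2.2 Å at the outset, 2.7 Å at the top and 3.8 Å at the finish. The zero is the starting minimum, in gas-phase electronic energy. The path crosses a saddle point 11.5 kcal/mol above the start for compound P. One starting conformer of each molecule was followed. Counted from the start, the final form of compound P is 2.7 kcal/mol higher. OrbMol v2 approximates ωB97M-V/def2-TZVPD.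

Now compound Q, where the amide nitrogen stands beside the piperazine on the pyridine. The side of O10 of compound Q is held by C11 at the outset and by H8 at the finish. A turn about N8-C11 of compound Q comes with the motion. At the outset the torsion angle O10-C12-N8-H8 of compound Q is about 175°, at the top 104°, at the finish about 10°. At the top the torsion O10-C12-N8-C11 of compound Q comes to -123°; it is about 0° at the outset and about 170° at the finish. At the top both groups on N8 of compound Q lean away from O10, one on each face of the carbonyl plane. C12-N8 of compound Q reads 1.44 Å at the top, against 1.37 Å at the outset and 1.37 Å at the finish. C12-O10 of compound Q reads 1.20 Å at the top, against 1.22 Å at the outset and 1.22 Å at the finish. C12-C13 of compound Q is 1.51 Å at all three points. The angle sum at N8 of compound Q is 360° at the outset, about 340° at the top and 357° at the finish. H7 sits on the indole nitrogen, at the other end of the molecule. The distance H7···O10 of compound Q goes from 5.5 Å at the outset to 5.5 Å at the top and to 1.9 Å at the finish. The motion passes through a saddle point 18.0 kcal/mol above the start for compound Q. The step of compound Q ends 2.5 kcal/mol above its start. That leaves 15.5 kcal/mol for the reverse step of compound Q. Each molecule has one computed saddle point here, and others may exist. Set the two side by side. Compound Q has the higher barrier, 6.5 kcal/mol above that of compound P. Keep the thiazole, the methyl group and the far rings in view when you read that figure. These are different molecules, so a gap in barrier need not come from the axis alone.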